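What do we mean by "the barrier" of this step, when one saddle point gets quoted as several different numbers?

Let us start from the reaction as drawn: `O=C(C(F)(F)F)[C:3](/[CH:5]=[CH:2]/COC[CH:6]=[CH2:4])=[CH2:1]>>O=C(C(F)(F)F)[C:3]1=[CH:5][C@H:2]2COC[C@H:6]2[CH2:4][CH2:1]1`. The trifluoroacetyl group sits on C3, and C1 is the methylene end of the double bond at C3. C2 bears a methylene, an ether oxygen and a further methylene in a chain that reaches C6, and C6 is double-bonded to the methylene end C4. Two bonds form, C2-C6 and C1-C4. C5-C3 rises to a double bond, while C3-C1, C2-C5 and C6-C4 each drop to a single bond. The product has a six-membered carbon ring fused to a five-membered ring that holds the oxygen.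

As drawn, from left to right, this step is an intramolecular Diels-Alder reaction.

The forecaster reasoned that the trifluoroacetyl group would pull electron density out of the diene and make it a poor partner for an unactivated alkene, but was probably mistaken on the second point, since such an acceptor lowers the diene's LUMO and usually makes it a better partner. It expected only weak help from the ether oxygen. The forecaster concluded that the entropic advantage of the tether would have to carry the reaction, and it thought the tether would also cost something in the folded saddle point. For the reaction energy, the forecaster argued that trading three pi bonds for two sigma bonds and one new pi bond would be strongly downhill. It expected the ring fusion to take slightly away from that.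

Energies are given in electronic energy at ωB97M-V/def2-TZVP//B3LYP-D3(BJ)/def2-SVP in the gas phase, unless something else is named, and a barrier is counted from the reactant at its lowest located minimum. Take the bare electronic energy to begin with: the saddle point has a barrier in electronic energy above the reactant at its lowest located minimum at ωB97M-V/def2-TZVP//B3LYP-D3(BJ)/def2-SVP in the gas phase that comes to 19.5 kcal/mol. The blind forecast of 26.0 kcal/mol for the barrier in electronic energy above the reactant at its lowest located minimum at ωB97M-V/def2-TZVP//B3LYP-D3(BJ)/def2-SVP in the gas phase came out 6.5 kcal/mol too high.

Now go from one kind of energy to the next. Zero-point energy brings us to a barrier in electronic energy with zero-point energy above the reactant at its lowest located minimum at ωB97M-V/def2-TZVP//B3LYP-D3(BJ)/def2-SVP in the gas phase that comes to 20.7 kcal/mol. Next comes a barrier in enthalpy above the reactant at its lowest located minimum at ωB97M-V/def2-TZVP//B3LYP-D3(BJ)/def2-SVP in the gas phase that comes to 19.2 kcal/mol. The harmonic treatment of vibrations then gives a barrier in free energy (harmonic, 1 atm) above the reactant at its lowest located minimum at ωB97M-V/def2-TZVP//B3LYP-D3(BJ)/def2-SVP in the gas phase that comes to 24.2 kcal/mol.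

The treatment of low modes after Grimme gives each vibration an entropy between that of a harmonic oscillator and that of a free rotor, closer to the rotor the softer the vibration, while zero-point energy and enthalpy stay harmonic. That treatment yields a barrier in free energy (low modes after Grimme, 1 atm) above the reactant at its lowest located minimum at ωB97M-V/def2-TZVP//B3LYP-D3(BJ)/def2-SVP in the gas phase that comes to 23.0 kcal/mol. On the other standard state, the harmonic treatment has a barrier in free energy (harmonic, 1 M) above the reactant at its lowest located minimum at ωB97M-V/def2-TZVP//B3LYP-D3(BJ)/def2-SVP in the gas phase that comes to 24.2 kcal/mol, and the low-mode treatment has a barrier in free energy (low modes after Grimme, 1 M) above the reactant at its lowest located minimum at ωB97M-V/def2-TZVP//B3LYP-D3(BJ)/def2-SVP in the gas phase that comes to 23.0 kcal/mol.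

From where is the count made? The minimum at the reactant end of the path is a starting point of its own, and from it the saddle point has a barrier in electronic energy above the minimum at the reactant end of the path at ωB97M-V/def2-TZVP//B3LYP-D3(BJ)/def2-SVP in the gas phase that comes to 19.1 kcal/mol.

Where does the step lead? It has a reaction energy in electronic energy between the minima at the two ends of the path at ωB97M-V/def2-TZVP//B3LYP-D3(BJ)/def2-SVP in the gas phase that comes to -44.5 kcal/mol. It shows a reaction energy in electronic energy between the minima at the two ends of the path at B3LYP-D3(BJ)/def2-SVP in the gas phase that comes to -42.6 kcal/mol. It also has a reaction energy in electronic energy between the separate, relaxed molecules of the two sides at ωB97M-V/def2-TZVP//B3LYP-D3(BJ)/def2-SVP in the gas phase that comes to -45.8 kcal/mol. The blind forecast of -37.0 kcal/mol for the reaction energy in electronic energy between the separate, relaxed molecules of the two sides at ωB97M-V/def2-TZVP//B3LYP-D3(BJ)/def2-SVP in the gas phase came out 8.8 kcal/mol too high.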